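What happens at the reacting atoms when diazomethane meets an acetyl-bearing quinone, and what barrier does this step have in two kinds of calculation? In `CC(=O)[C:1]1=[CH:5]C(=O)C=CC1=O` the reacting atoms are C1 and C5, the two carbons of one ring double bond. C1 carries the acetyl group and is bonded to a ring carbonyl carbon; C5 carries a hydrogen and is bonded to the other ring carbonyl carbon. The ring has six members, and a second carbon-carbon double bond joins the two remaining ring carbons, between the carbonyl carbons. In `[CH2:4]=[N+:6]=[N-:7]` the methylene end C4 carries two hydrogens and is doubly bonded to N6, which bears the positive formal charge, while the terminal N7 bears the negative one. The reaction as drawn is `[CH2:4]=[N+:6]=[N-:7].CC(=O)[C:1]1=[CH:5]C(=O)C=CC1=O>>CC(=O)[C@:1]12C(=O)C=CC(=O)[C@H:5]1[N:7]=[N:6][CH2:4]2`. The step drawn here, read from left to right, is a 1,3-dipolar cycloaddition of a diazo compound to an alkene.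

The methylene carbon C4 attaches to the acetyl-bearing carbon, so C4-C1 forms. The terminal nitrogen attaches to the hydrogen-bearing carbon, so N7-C5 forms. No bond breaks outright: C1-C5 drops to a single bond, and C4-N6 drops to a single bond. The ring double bond that takes no part stays as drawn, and so do the three carbonyl groups. The product `CC(=O)[C@@:1]12[CH2:4][N:6]=[N:7][C@@H:5]1C(=O)C=CC2=O` has a new five-membered ring, fused to the six-membered ring along C1-C5 and holding a nitrogen-nitrogen double bond, with no formal charges left. C1 now bears no hydrogen and is a fully substituted stereocentre, and C5 is a stereocentre that bears hydrogen and nitrogen.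

Geometries from B3LYP-D3(BJ)/def2-SVP; on them electronic energies in the gas phase, barriers from the separated molecules. From B3LYP/def2-SVP to B3LYP-D3(BJ)/def2-SVP this step's barrier goes from 12.7 kcal/mol to 4.0 kcal/mol: by -8.7 kcal/mol. Of its class 633 steps are computed alike: for them that move has a median of -8.4 kcal/mol, and eight of ten lie between -10.2 kcal/mol and -6.8 kcal/mol: this step lies inside that span. A next step of this class computed alike: its barrier at B3LYP/def2-SVP plus the class's median, give or take 1.8 kcal/mol, is what to expect at B3LYP-D3(BJ)/def2-SVP: it held in eight of ten or more of these steps. Held against this step: the sum, 4.3 kcal/mol, lies 0.3 kcal/mol from the barrier at B3LYP-D3(BJ)/def2-SVP, 4.0 kcal/mol: inside the allowance.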